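I start with the drawing: `O=C(O)COc1ccc(-c2cs[c:7]([NH:1][C:2](=[O:5])[CH2:6][CH3:3])n2)cc1`. At the far end I find a carboxylic acid. Its carbon holds a methylene group, and that methylene reaches through an ether oxygen to a benzene ring. Across the benzene ring sits a thiazole ring. C7 lies between the sulfur and the nitrogen of that ring, and it carries N1. N1 holds H1 and C2. C2 holds O5 and C6, and C6-C3 ends the chain as an ethyl group.

The step is a turn about the carbon-nitrogen bond of an N-aryl amide. I take C2-N1 as the moving bond, with O5 and C6 on one end and H1 and C7 on the other. The neural network potential OrbMol v2 supplied the coordinates and energies. The drawing leaves me some questions. How do H1 and C7 pass O5? Does N1 keep its shape on the way? How far does C2-N1 stretch? Does the ethyl group stay still? Does the thiazole ring stay still? How much does the climb cost?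

I follow the shape through the three points. Before the turn C7 stands on the side of O5, and after the turn H1 does. The torsion angle O5-C2-N1-H1 runs from about 180° through 78° at the transition state to about 0°. The torsion O5-C2-N1-C7 is about 0° before the turn, -58° at the saddle and about 180° after the turn. At the saddle point both groups on N1 lean toward O5, one on each face of the carbonyl plane. The sum of the three bond angles at N1 moves from 360° through about 345° at the saddle to 360°. C2-N1 passes from 1.37 Å before the turn to 1.46 Å at the transition state and to 1.40 Å after the turn. Before the turn C2-O5 is 1.21 Å, at the saddle point 1.19 Å, after the turn 1.21 Å. The torsion angle C3-C6-C2-O5 runs from about 35° before the turn to -3° in the transition state and to about -5° after the turn. The group joined through C6-C2 turns as well. A turn about N1-C7 comes with the motion. OrbMol v2 was trained to match ωB97M-V with def2-TZVPD. Now I turn to the energies.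

Barriers start from the starting form, as gas-phase electronic energy. I read a climb of 17.0 kcal/mol to the saddle point. A single starting conformer stands behind the barrier. I also note a return barrier of 13.0 kcal/mol. The step ends 4.0 kcal/mol above its start. Only one of the two ways over the top was computed.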